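Begin with what is drawn: `c1(OC)cc(OC)cc(OC)c1[C:8](/[CH:5]=[CH:6]/c1ccc2n(ccc2c1)C)=O.OCC[S-:4]>>[CH:5](=[C:8](/c1c(OC)cc(cc1OC)OC)[O-])/[C@@H:6](c1cc2ccn(c2cc1)C)[S:4]CCO`. In the substrate, C8 is the carbonyl carbon, and C5 and C6 are the two alkene carbons. C8 carries a phenyl ring with three methoxy groups, and C6 carries an indole ring with a methyl group on nitrogen. The hydroxyethanethiolate is a two-carbon chain with a hydroxyl group on one carbon and the anionic sulfur S4 on the other. In the product, C6-S4 forms, C5-C6 becomes single, C8-C5 becomes double and the bond from C8 to oxygen becomes single. The negative charge is drawn on the oxygen on C8.

Read left to right, the step is a conjugate addition of a thiolate to an unsaturated carbonyl compound.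

The forecaster was given the structures, the bonds that change, the method and what was asked, and no number. The forecaster expected ion-dipole attraction to hold the partners tightly before reaction, and it judged that the intrinsic demand of thiolate addition should be small. The indole ring should donate into the alkene, and that conjugation should be lost as C6 pyramidalizes. The forecaster thought the ring on C8 would twist out of the carbonyl plane and would offer little delocalization of the developing enolate charge. The forecaster concluded that these effects should raise the barrier above that of a small enone. It also argued that a bare thiolate in the gas phase should remain a strong nucleophile, and that this would limit the barrier. The forecaster expected a long forming bond at the transition state because the addition should be roughly thermoneutral or mildly favorable and the anion highly reactive. It reasoned that the large radius of sulfur should favor a long separation too.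

Now the energies. For these notes, barriers count from the partners' complex, as gas-phase electronic energy. Both geometries and energies were obtained with a neural network potential named OrbMol v2. The potential aims to copy ωB97M-V/def2-TZVPD. A small network taught on similar steps at the potential's target DFT level corrected geometries and energies alike.

The calculation puts this step at a barrier that comes to 9.0 kcal/mol. The blind guess of 8.0 kcal/mol for the barrier came out 1.0 kcal/mol too low. Next comes a reaction energy of 0.7 kcal/mol from one end of the path to the other. A single conformer and arrangement of the partners was followed, and a lower one is not ruled out.

Turning to the bonds, Wiberg bond orders and charges were taken from GFN2-xTB. The saddle point shows C6-S4 with a bond order of 0.30 in the transition state, C5-C6 with a bond order of 1.51 and C8-C5 with a bond order of 1.20.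

For the new bond, the optimised structures have C6-S4 measuring 1.89 Å at the product end and C6-S4 measuring 2.57 Å at the saddle point. The guess of 2.45 Å for C6-S4 came out 0.12 Å too short. The drawing leaves out a hydrogen bond from a hydroxyl hydrogen to a bridging oxygen (three bonds from C8), present at the end. The saddle point lies below the separated partners.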